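How high is the barrier of this step? `[CH:6](=[CH2:7])COc1[c:5]c(C#Cc2ccc(-c3nc(C)c(/C(=N/N/C(N)=N\[H])C)s3)cc2)c(cc1)C>>s1c(nc(c1/C(=N/N/C(N)=N\[H])C)C)-c1ccc(cc1)C#Cc1c(C)ccc2[c:5]1[C@H:6]([CH2:7])CO2`

What has to change? In the reactant, C5 is the radical carbon of the aromatic ring that carries the methyl group. C5 stands between the ring carbon bearing the alkyne and the ring carbon bearing the oxygen of the allyl group. That oxygen is joined to a methylene carbon, and this carbon to C6, the inner carbon of the double bond; C7 is its terminal methylene.

In kind, the step is a closure of a five-membered ring by an aryl radical onto an allyl group.

Which bonds does that touch? C6-C5 forms and C7-C6 turns into a single bond. No bond breaks in the drawing, and in the product C7 is the radical carbon, a methylene attached to the new ring at C6.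

How far apart are C5 and C6 at the transition state, and how far has the double bond stretched? The computed double bond between the two alkene carbons appears as C7-C6 at 1.32 Å at the reactant end. The forming bond stands as C6-C5 at 2.33 Å at the transition state, beside C7-C6 at 1.34 Å at the saddle point. Both bonds then come out as C6-C5 at 1.52 Å in the path's last minimum and C7-C6 at 1.48 Å at the path's product end.

How high is the climb to that geometry, and where does the step finish? For the energies, values are gas-phase electronic energy, measured from the minimum on the reactant side. The origin of both energies and geometries is OrbMol v2, a neural network potential. In the calculation, the step has to surmount a 2.1 kcal/mol barrier. The whole step comes with a -35.1 kcal/mol reaction energy, from start to end of the path. The path began from a single starting conformer. The potential approximates ωB97M-V/def2-TZVPD.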